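The reactant end of the path holds two separate molecules, with each bond as drawn here: `COC(=O)[CH:1]=[N+:4]=[N-:9].c1coc([C:5]#[CH:7])n1>>COC(=O)[C@H:1]1[N:4]=[N:9][CH:7]=[C:5]1c1ncco1`. As drawn, from left to right, this step is a 1,3-dipolar cycloaddition of a diazo compound to an alkyne. In the diazo compound, C1 carries the ester group and one hydrogen and is doubly bonded to N4, which bears the formal positive charge; N9, at the end of the chain, bears the formal negative charge. In the alkyne, the triple bond C5-C7 joins C5, which carries the oxazole ring, to the terminal C7, which carries one hydrogen. On the right of the arrow no formal charge remains, and a ring of five atoms runs through C1, N4, N9, C7 and C5. Two new bonds close it: C1-C5 forms, linking the carbon of the diazo compound to the ring-bearing carbon of the alkyne, and N9-C7 forms, linking the terminal nitrogen to the terminal carbon. C1-N4 drops to a single bond, and C5-C7 is drawn as a double bond in the new ring. The ester group stands on C1 and the oxazole ring on C5, so these two substituents stand on neighbouring atoms of that ring, while C1 and C7 each keep their hydrogen.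

As to conventions, unless something else is named, an energy here is an electronic energy at B3LYP-D3(BJ)/def2-SVP in the gas phase, and a barrier is counted from the complex of the two partners, and by bond order is meant the Wiberg bond order in the IAO basis, by charge the IAO charge. The atoms to watch are C1 and C5, and N9 and C7. The point at 25% of the stretch of the path in which the bonds change has an electronic energy at B3LYP-D3(BJ)/def2-SVP in the gas phase of 21.2 kcal/mol above the complex of the two partners, with 2.36 Å for C1-C5 (bond order 0.19), 2.28 Å for N9-C7 (0.21).

Where does the transition state lie? 34% of the stretch of the path in which the bonds change lies before the transition state. How high does it stand? The calculation gives a 22.3 kcal/mol barrier above the complex of the two partners, in electronic energy at B3LYP-D3(BJ)/def2-SVP in the gas phase. Beside it stands a 23.5 kcal/mol barrier above the complex of the two partners, in electronic energy at ωB97M-V/def2-TZVP//B3LYP-D3(BJ)/def2-SVP in the gas phase. How far have C1-C5 and N9-C7 come there? At the transition state the two forming bonds stand, on average, at 28% of their change in bond order; under 40% counts as early and over 60% as late, so it is early; the per cent of the stretch measures something else, the place on the way. At the transition state the reacting atoms form a ring of five atoms, and the arrangement is s-trans: the oxygen of the carbonyl group on C1 stands on the side of its bond to C1 away from the double bond C1-N4. Along the path the bonds change in one stage.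

On the product side of the transition state, C1-C5 and N9-C7 are again the bonds to read. The point at 51% of the stretch of the path in which the bonds change has an electronic energy at B3LYP-D3(BJ)/def2-SVP in the gas phase of 17.3 kcal/mol above the complex of the two partners, with 2.06 Å for C1-C5 (bond order 0.53), 2.02 Å for N9-C7 (0.56). The point at 51% of that stretch is not the path's end: its energy stands 58.6 kcal/mol above the minimum at the product end of the path. For the whole step the calculation arrives at a reaction energy of -41.3 kcal/mol between the minima at the two ends of the path, in electronic energy at B3LYP-D3(BJ)/def2-SVP in the gas phase.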